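`C/[N:3]=[N+:5](\C)[N-:7]C(=O)C(F)(F)F.C/[CH:9]=[CH:4]/CC#N>>C[N:3]1[N:5](C)[N:7](C(=O)C(F)(F)F)[C@H:4](CC#N)[C@H:9]1C`

`CC(=O)[N-:7]/[N+:5](C)=[N:3]/C.C/[CH:9]=[CH:4]/CC#N>>CC(=O)[N:7]1[N:5](C)[N:3](C)[C@H:9](C)[C@H:4]1CC#N`

Each of the two reactions drawn here, read from left to right, is a 1,3-dipolar cycloaddition of an azimine to an alkene.

One group is changed between these two structures, and it sits on N7: the trifluoroacetyl member has a trifluoroacetyl group there, the acetyl member an acetyl group. Both groups have a carbonyl carbon bonded straight to N7, and the next carbon along carries three fluorine atoms in the trifluoroacetyl member and three hydrogen atoms in the acetyl member. Each azimine is a chain of three nitrogens. N3 carries a methyl group and is double-bonded to N5. N5 carries a methyl group of its own and a formal positive charge. N7, at the other end of the chain, carries the formal negative charge and the changed group, and it is an atom that gains a bond in the reaction. The partner is the same nitrile in both members: an alkene with a methyl group on C9 and a cyanomethyl group on C4. Two bonds form, N3-C9 and N7-C4, and no bond breaks as drawn. N3-N5 drops to a single bond, and C9-C4 drops to a single bond. Each product is a neutral, saturated five-membered ring of N3, N5, N7, C4 and C9, with three nitrogens side by side and two carbons. The methyl groups stay on N3, N5 and C9, the cyanomethyl group stays on C4, and the trifluoroacetyl or acetyl group stays on N7.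

Both members' barriers are counted from the separated molecules; every barrier below is an electronic energy in the gas phase; no lower barrier is named where the two lie within 1.0 kcal/mol; the energies at both levels rest on the geometries optimised at B3LYP-D3(BJ)/def2-SVP. Each member's transition state is the endo one; the exo paths are not compared here. At B3LYP-D3(BJ)/def2-SVP the barrier is 5.3 kcal/mol for the trifluoroacetyl member and 6.7 kcal/mol for the acetyl member: the trifluoroacetyl member has the lower one, by 1.4 kcal/mol. The trifluoroacetyl member's barrier stands at 14.7 kcal/mol and the acetyl member's at 14.4 kcal/mol at ωB97M-V/def2-TZVP: the two lie 0.3 kcal/mol apart, too close to call. Set against B3LYP-D3(BJ)/def2-SVP, ωB97M-V/def2-TZVP moves the trifluoroacetyl member's barrier by +9.4 kcal/mol and the acetyl member's by +7.7 kcal/mol; with its sign, as the acetyl member's barrier less the trifluoroacetyl member's, the gap reads +1.4 kcal/mol and then -0.3 kcal/mol: a move of 1.7 kcal/mol. For the 189 pairs counted in this class, which 162 reactions make up, barriers move by 7.7 kcal/mol in the median, gaps by 0.8 kcal/mol, each taken without its sign; in eight of ten pairs the gap moves by 1.4 kcal/mol at most; 117 of the pairs have a gap that is called at B3LYP-D3(BJ)/def2-SVP: at ωB97M-V/def2-TZVP the order is kept in 91 of these, turned round in none and too close to call in 26; the count holds this pair too. Turning to a further pair of the class, take the gap at B3LYP-D3(BJ)/def2-SVP as the estimate of the gap at ωB97M-V/def2-TZVP, usually to within 1.4 kcal/mol; against a gap's 0.8 kcal/mol, a barrier's own median move is 7.7 kcal/mol: twice as much or more; none of these numbers says how accurate either level is. With 1.7 kcal/mol, the move of this pair's gap lies beyond the 1.4 kcal/mol that eight of ten keep; and the order that is called at B3LYP-D3(BJ)/def2-SVP cannot be called at ωB97M-V/def2-TZVP.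

How often such an estimate holds was counted on some computed cases of the class; for further cases it may hold less often.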